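In `C[N@+:4](c1ccc(F)cc1)([CH2:2][C:8]#[CH:7])[O-:6]>>C[N:4](c1ccc(F)cc1)[O:6][CH:7]=[C:8]=[CH2:2]`, the bond C7-O6 has to form and the bond C2-N4 has to break. The step drawn here, read from left to right, is a [2,3] shift of propargylamine N-oxides to O-allenyl hydroxylamines. In the reactant, N4 carries a formal positive charge and O6 a formal negative one, and N4 also bears a methyl group and a fluorophenyl ring. The chain on N4 runs through C2 to C8 and ends at the terminal alkyne carbon C7. O6 stays bonded to N4 and gains C7 as its second neighbour. Both formal charges are gone in the product, where C7, C8 and C2 make up an allene. C8-C2 is drawn double where it was single, and C7-C8 is drawn double where it was triple.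

How high is the barrier to this shift, what reaction energy comes with it, and what do both numbers become at other levels of theory? Here the level is B3LYP-D3(BJ)/def2-SVP in the gas phase, energies are told in electronic energy and a barrier is measured from the reactant at its lowest located minimum, save where something else is named. The saddle point and the minima on both sides were optimised at B3LYP-D3(BJ)/def2-SVP, and each further level below is a single point on those geometries. The calculation finds a barrier of 12.9 kcal/mol in electronic energy above the reactant at its lowest located minimum at B3LYP-D3(BJ)/def2-SVP in the gas phase. The step comes out with a -25.0 kcal/mol reaction energy in electronic energy between the reactant and the product, each at its lowest located minimum at B3LYP-D3(BJ)/def2-SVP in the gas phase.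

Two further levels exchange the basis set of the geometry's level. The first of them yields a barrier of 13.9 kcal/mol in electronic energy above the reactant at its lowest located minimum at B3LYP/6-31G(d)//B3LYP-D3(BJ)/def2-SVP in the gas phase. For the whole step it has a -25.7 kcal/mol reaction energy in electronic energy between the reactant and the product, each at its lowest located minimum at B3LYP/6-31G(d)//B3LYP-D3(BJ)/def2-SVP in the gas phase. Going from B3LYP-D3(BJ)/def2-SVP to B3LYP/6-31G(d)//B3LYP-D3(BJ)/def2-SVP, in electronic energy in the gas phase, moves the barrier, counted from the reactant at its lowest located minimum, by 1.0 kcal/mol: the two values count as about the same. The second of them yields a barrier of 14.2 kcal/mol in electronic energy above the reactant at its lowest located minimum at B3LYP-D3(BJ)/6-31G(d)//B3LYP-D3(BJ)/def2-SVP in the gas phase. Its value for the whole step is a -22.6 kcal/mol reaction energy in electronic energy between the reactant and the product, each at its lowest located minimum at B3LYP-D3(BJ)/6-31G(d)//B3LYP-D3(BJ)/def2-SVP in the gas phase. Going from B3LYP-D3(BJ)/def2-SVP to B3LYP-D3(BJ)/6-31G(d)//B3LYP-D3(BJ)/def2-SVP, in electronic energy in the gas phase, raises the barrier, counted from the reactant at its lowest located minimum, by 1.3 kcal/mol.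

Next comes a change of functional, with the basis set of the geometry's level kept, which brings a barrier of 15.9 kcal/mol in electronic energy above the reactant at its lowest located minimum at PBE0-D3(BJ)/def2-SVP//B3LYP-D3(BJ)/def2-SVP in the gas phase. The step then has a -24.9 kcal/mol reaction energy in electronic energy between the reactant and the product, each at its lowest located minimum at PBE0-D3(BJ)/def2-SVP//B3LYP-D3(BJ)/def2-SVP in the gas phase. Going from B3LYP-D3(BJ)/def2-SVP to PBE0-D3(BJ)/def2-SVP//B3LYP-D3(BJ)/def2-SVP, in electronic energy in the gas phase, raises the barrier, counted from the reactant at its lowest located minimum, by 3.0 kcal/mol. Exchanging the basis set as well brings a barrier of 17.7 kcal/mol in electronic energy above the reactant at its lowest located minimum at PBE0-D3(BJ)/def2-TZVP//B3LYP-D3(BJ)/def2-SVP in the gas phase. The step then has a -20.3 kcal/mol reaction energy in electronic energy between the reactant and the product, each at its lowest located minimum at PBE0-D3(BJ)/def2-TZVP//B3LYP-D3(BJ)/def2-SVP in the gas phase. Going from B3LYP-D3(BJ)/def2-SVP to PBE0-D3(BJ)/def2-TZVP//B3LYP-D3(BJ)/def2-SVP, in electronic energy in the gas phase, raises the barrier, counted from the reactant at its lowest located minimum, by 4.8 kcal/mol. The final level of the series, with another functional on that basis set, brings a barrier of 23.1 kcal/mol in electronic energy above the reactant at its lowest located minimum at ωB97M-V/def2-TZVP//B3LYP-D3(BJ)/def2-SVP in the gas phase. Its counterpart for the whole step is a -17.6 kcal/mol reaction energy in electronic energy between the reactant and the product, each at its lowest located minimum at ωB97M-V/def2-TZVP//B3LYP-D3(BJ)/def2-SVP in the gas phase. Going from B3LYP-D3(BJ)/def2-SVP to ωB97M-V/def2-TZVP//B3LYP-D3(BJ)/def2-SVP, in electronic energy in the gas phase, raises the barrier, counted from the reactant at its lowest located minimum, by 10.2 kcal/mol.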